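How far along its path does the saddle point of this step lie, how does that go with the reaction energy, and does this step go with its class?

As drawn in `c1ccc([C:4]([CH:9]=[C:6]=[O:2])=[O:3])cc1.C[C:7]#[CH:10]>>C[c:7]1[c:6](=[O:2])[cH:9][c:4](-c2ccccc2)[o:3][cH:10]1`, a phenyl group sits on C4, and C4 also carries the carbonyl oxygen O3. Next to C4 stands C9, which bears one hydrogen and links C4 to the ketene carbon C6. C6 carries O2 and no further group. On the alkyne, C7 bears a methyl group and C10 bears a hydrogen. The first molecule thus offers the chain O3, C4, C9, C6, with a double bond between O3 and C4, a single bond between C4 and C9, and a double bond between C9 and C6. The second offers C7 and C10, joined by a triple bond.

As drawn, from left to right, this step is a [4+2] cycloaddition of an alpha-oxoketene with an alkyne to a 4H-pyran-4-one.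

Two bonds form, and both run between the two molecules. O3-C10 joins the carbonyl oxygen to the alkyne carbon that bears the hydrogen. C6-C7 joins the ketene carbon to the alkyne carbon that bears the methyl group. In the same step O3-C4 drops to a single bond, C9-C6 drops to a single bond, and C4-C9 rises to a double bond. C10-C7, a triple bond in the alkyne, is a double bond in the product. Every atom of both molecules stays in the product, and no bond breaks.

The product, `C[c:7]1[cH:10][o:3][c:4](-c2ccccc2)[cH:9][c:6]1=[O:2]`, is a ring of six atoms, one of them oxygen. In it the phenyl group is still on C4, and C9 still bears its hydrogen. C7, with its methyl group, stands next to the carbonyl carbon C6, which keeps O2. C10, with its hydrogen, stands next to the ring oxygen O3. The two bonds to watch along the path are O3-C10 and C6-C7.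

How far a bond has come means the share that it has made of its change in Wiberg bond order between the path's two ends; energies are electronic, at B3LYP-D3(BJ)/def2-SVP, in the gas phase, counted from the complex of the two partners. The barrier comes to 21.5 kcal/mol, the reaction energy to -57.6 kcal/mol. The saddle point has O3-C10 at 2.19 Å (bond order 0.20) and C6-C7 at 2.10 Å (bond order 0.33). On the mean the two forming bonds have come 24% of their way at the saddle point; the 244 steps of its class computed alike show a median of 24%, eight of ten between 15% and 27%: this step lies inside that span. These steps split at their median reaction energy, -58.4 kcal/mol: the more downhill half has its saddle points at a median of 23%, the other half at 25%: in this class the bonds have come less far at the saddle points of the more downhill steps; this step is of the less downhill half. Over 154 classes computed alike the classes' saddle points lie at a median of 26% in the most downhill third of the classes, by their median reaction energies (-108.0 kcal/mol to -35.0 kcal/mol), of 39% in the middle third and of 51% in the third at the uphill end (-10.0 kcal/mol to +38.3 kcal/mol); this step's class, at -58.4 kcal/mol, stands in the first third; for related steps textbooks know this direction, the more downhill the earlier the saddle point, as the Hammond postulate. Over the steps of this step's class the bond in O3-C10's place is the further along at the saddle point in 0 of every 100, the one in C6-C7's place in 67; in 33 the two are level or no call can be made; for this step no call can be made. Within 9 points of the median of this step's class: there lie eight of ten or more of its steps, and so much a next step of the class has to allow for; less far the more downhill that next step is.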